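`C[C@:2](c1c(F)c(F)c(F)c(F)c1F)([CH2:5][CH:3]=[CH2:8])[CH:9]=[CH2:6]`

C2 is a quaternary carbon. It carries a methyl group, a pentafluorophenyl group, a vinyl group made of C9 and C6, and an allyl chain that runs from C5 through C3 to C8. The chain ends C6 and C8 bear only hydrogen. The step as drawn is `C[C@:2](c1c(F)c(F)c(F)c(F)c1F)([CH2:5][CH:3]=[CH2:8])[CH:9]=[CH2:6]>>C/[C:2](c1c(F)c(F)c(F)c(F)c1F)=[CH:9]/[CH2:6][CH2:8][CH:3]=[CH2:5]`. As drawn, from left to right, this step is a Cope rearrangement. C8-C6 forms and C5-C2 breaks. C2-C9 rises to a double bond, and C3-C5 rises to a double bond. C9-C6 drops to a single bond, and C8-C3 drops to a single bond. At the transition state the reacting atoms form a ring of six atoms, lying roughly as in the boat form of cyclohexane.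

The forecaster reasoned that the methyl and aryl groups on C2 would stabilise the partial radical character at that carbon. This help should pull the barrier below that of an unsubstituted diene. The boat should add an eclipsing penalty relative to the chair. The forecaster judged that these two opposing effects would fix the height of the barrier. The step as a whole was expected to run downhill. The forecaster reasoned that a more substituted alkene and new conjugation between the C2-C9 double bond and the ring would favour the product.

To put numbers on this, unless something else is named, barriers are counted from the reactant at its lowest located minimum and given in electronic energy, in the gas phase, at ωB97M-V/def2-TZVP//B3LYP-D3(BJ)/def2-SVP. The calculation places the saddle point at a barrier of 45.5 kcal/mol at ωB97M-V/def2-TZVP//B3LYP-D3(BJ)/def2-SVP in the gas phase, in electronic energy, above the reactant at its lowest located minimum. The blind forecast of 36.0 kcal/mol for the barrier in electronic energy above the reactant at its lowest located minimum at ωB97M-V/def2-TZVP//B3LYP-D3(BJ)/def2-SVP in the gas phase turned out 9.5 kcal/mol too low.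

The first correction to the bare electronic energy is the zero-point energy, which gives a barrier of 44.0 kcal/mol at ωB97M-V/def2-TZVP//B3LYP-D3(BJ)/def2-SVP in the gas phase, in electronic energy with zero-point energy, above the reactant at its lowest located minimum. Enthalpy then gives a barrier of 43.7 kcal/mol at ωB97M-V/def2-TZVP//B3LYP-D3(BJ)/def2-SVP in the gas phase, in enthalpy, above the reactant at its lowest located minimum. The free energy of activation is the free energy of the saddle point minus that of the reactant, at a stated temperature and standard state. The harmonic treatment gives a barrier of 45.1 kcal/mol at ωB97M-V/def2-TZVP//B3LYP-D3(BJ)/def2-SVP in the gas phase, in free energy (harmonic, 1 atm), above the reactant at its lowest located minimum. Treating the low modes after Grimme and changing the standard state gives a barrier of 44.5 kcal/mol at ωB97M-V/def2-TZVP//B3LYP-D3(BJ)/def2-SVP in the gas phase, in free energy (low modes after Grimme, 1 M), above the reactant at its lowest located minimum.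

The level of theory is the remaining variable. With the saddle point and the minima on both sides kept as optimised at B3LYP-D3(BJ)/def2-SVP, the barrier in electronic energy above the reactant at its lowest located minimum in the gas phase comes to 35.8 kcal/mol at B3LYP-D3(BJ)/def2-SVP, 37.0 kcal/mol at B3LYP/6-31G(d), 35.1 kcal/mol at B3LYP-D3(BJ)/def2-TZVP, 42.6 kcal/mol at M06-2X/def2-TZVP and 45.5 kcal/mol at ωB97M-V/def2-TZVP. Taking one of these levels alone, set against B3LYP-D3(BJ)/def2-SVP, M06-2X/def2-TZVP//B3LYP-D3(BJ)/def2-SVP raises the barrier, counted from the reactant at its lowest located minimum, by 6.8 kcal/mol; both barriers are in electronic energy in the gas phase.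

The path ends in the product. The path shows a reaction energy of -11.9 kcal/mol at ωB97M-V/def2-TZVP//B3LYP-D3(BJ)/def2-SVP in the gas phase, in electronic energy, between the minima at the two ends of the path. The step shows a reaction energy of -8.6 kcal/mol at ωB97M-V/def2-TZVP//B3LYP-D3(BJ)/def2-SVP in the gas phase, in electronic energy, between the reactant and the product, each at its lowest located minimum. The blind forecast of -11.0 kcal/mol for the reaction energy in electronic energy between the reactant and the product, each at its lowest located minimum at ωB97M-V/def2-TZVP//B3LYP-D3(BJ)/def2-SVP in the gas phase turned out 2.4 kcal/mol too low.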